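A: The problem is this reaction: `C[N:3](C)[NH:2][C@@H:7](C)N>>C[N:3](C)[C:7](C)(N)[NH2:2]`. How high is the barrier, and what are the four distances N2-H7, C7-N3, C7-H7 and N3-N2 at the transition state? Barriers are counted from the reactant as the data set optimised it on its own; unless something else is named they are given in electronic energy, in the gas phase, at B3LYP-D3/TZVP. The RGD1 data set reports no path followed from this saddle point at a DFT level; it assigned the saddle point to this reaction with a trained classifier; the energies, at B3LYP-D3/TZVP, are the set's own, and the bond orders and charges are ours, at B3LYP-D3(BJ)/def2-SVP on the set's geometries.

B: Read me the reactant as drawn.

A: C7 carries a methyl group, an amino group, the hydrogen H7 and the nitrogen N2. N2 carries one hydrogen of its own and is bonded to N3, the nitrogen with two methyl groups.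

B: And the product?

A: C7 keeps its methyl and amino groups and keeps N2. N3 now sits on C7, and the former H7 sits on N2, which has become a second amino group. So C7-N3 forms and N2-H7 forms, while C7-H7 breaks and N3-N2 breaks.

B: Four bonds, four atoms. What shape does that give the transition state?

A: The reacting atoms H7, C7, N3 and N2 form a ring of four atoms. N2 is bonded to C7 on both sides of the equation, and that bond is not among those that change.

B: Then the questions. Where do the four distances stand at the saddle point?

A: The calculation gives lengths of 1.24 Å for N2-H7 and 2.79 Å for C7-N3 and 1.46 Å for C7-H7 and 2.04 Å for N3-N2 at the transition state.

B: How far has each bond changed there? Say what you mean by bond order.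

A: By bond order is meant the Wiberg bond order in the IAO basis, by charge the IAO charge, at B3LYP-D3(BJ)/def2-SVP on the data set's geometries. On the two breaking bonds: C7-H7 stands at 65% of its change in bond order at the transition state, and N3-N2 stands at 60% of its change in bond order. On the hydrogen's new bond: N2-H7 stands at 52% of its change in bond order.

B: And the new bond from carbon to the dimethylamino nitrogen?

A: On that one: C7-N3 stands at 19% of its change in bond order. Against the N-H bond, N2-H7 is further along than C7-N3 at the transition state, and against the nitrogen-nitrogen bond, N3-N2 is further along than C7-N3 at the transition state.

B: How is the charge spread over C7 and N3 at that point?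

A: The calculation gives C7 with a charge of 0.21 e at the transition state and N3 with a charge of -0.43 e.

B: Where does the saddle point lie overall?

A: On average the four forming and breaking bonds stand at 49% of their change in bond order, and the transition state is central.

B: Now the height.

A: The calculation gives a barrier of 77.4 kcal/mol in electronic energy at B3LYP-D3/TZVP in the gas phase (above the reactant as the data set optimised it on its own).

B: What does the exchange of bonds come to between the two sides?

A: The calculation gives a -23.0 kcal/mol reaction energy in electronic energy at B3LYP-D3/TZVP in the gas phase (between the molecules of the two sides, each as the data set optimised it on its own).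

B: And the way back?

A: For the back reaction the calculation gives a reverse barrier of 100.4 kcal/mol in electronic energy at B3LYP-D3/TZVP in the gas phase (above the product as the data set optimised it on its own).

Answer: a barrier of 77.4 kcal/mol in electronic energy at B3LYP-D3/TZVP in the gas phase (above the reactant as the data set optimised it on its own); N2-H7 at 1.24 Å and C7-N3 at 2.79 Å and C7-H7 at 1.46 Å and N3-N2 at 2.04 Å at the transition state.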